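On seeing the ring `CO[C:1]1=[CH:7][CH2:9][O:6][C:2](=O)[CH2:5]1` beside the open chain `[CH2:9]=[CH:7][C:1](=[CH2:5])OC` and the small molecule `O=C=O`, the forecaster thought of a ring that falls apart in one motion. The forecaster pictured six electrons moving round the ring, so that no intermediate would be needed. It reasoned that the two breaking bonds need not keep pace with each other. The forecaster judged the carbon-oxygen bond on the alkoxy side of the ester to be the weaker and more polarised of the two, and it expected that bond to be stretched somewhat beyond the carbon-carbon bond at the top of the climb. The methoxy group on C1 was thought to help the C5 side loosen, and the forecaster argued that this would keep the two bonds from drifting apart in their progress. On the energy, the forecaster reasoned that breaking two sigma bonds should cost a good deal, yet it expected the small molecule to be a good leaving fragment that would take something off the price. The forecaster pictured a geometry midway between ring and fragments, which it called central.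

What has to be known before any of this can be weighed? To begin with, the bookkeeping, which the drawn structures supply. The six-membered ring holds one double bond, between C1 and C7. C5-C2 breaks and C9-O6 breaks. C5-C1 rises to a double bond, C7-C9 rises to a double bond, C2-O6 rises to a double bond, and C1-C7 drops to a single bond. O6 stays with C2.

How long are the two breaking bonds while the ring is still whole? The optimised ring has a C5-C2 distance of 1.52 Å at the reactant end of the path and a C9-O6 distance of 1.43 Å. And how far has the carbon-carbon bond stretched at the top? The saddle point, marked by a single imaginary frequency of 373i cm-1, shows a C5-C2 distance of 1.68 Å at the transition state. On this length, the forecast of 2.05 Å for C5-C2 was 0.37 Å too long. The same question goes to the bond on the oxygen side, where the calculation finds a C9-O6 distance of 2.19 Å. The forecast of 2.20 Å for C9-O6 was 0.01 Å too long, which counts as a hit.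

A distance alone says nothing about how much bonding is left. A word on the measure that does: the bond orders are of Wiberg's kind, in the IAO basis and the charges are IAO charges, at B3LYP-D3(BJ)/def2-SVP. By that measure the bond order of C9-O6 at the transition state, 0.28, is smaller than that of C5-C2, 0.73. What do these values amount to as progress? Here C5-C2 has made 24% of its change in bond order at the transition state, whereas C9-O6 has made 70% of its change in bond order. The two bonds have thus drifted further apart in their progress than the forecaster expected. Which of the two carries the motion over the top? In the vibration that leads across, of the stretching of the two breaking bonds in the imaginary mode, C9-O6 makes up 75%. Does charge collect on the departing oxygen? O6 carries a charge of -0.32 e on O6 at the reactant end of the path and a charge of -0.47 e on O6 at the transition state. Where, then, does the saddle point stand between ring and fragments? For that the two bonds are weighed as a pair: the two breaking bonds have made 47% of their change in bond order on average. As to the position, the blind forecast that the transition state would be central holds: the saddle point is central.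

How high is the climb, and counted from where? The convention comes before the number: what follows is free energy (low modes after Grimme, 1 atm) at ωB97M-V/def2-TZVP on geometries from B3LYP-D3(BJ)/def2-SVP in the gas phase wherever nothing else is named, with each barrier counted from the reactant at its lowest located minimum. What the fragmentation yields is a reaction energy in free energy (low modes after Grimme, 1 atm) between the separate, relaxed molecules of the two sides at ωB97M-V/def2-TZVP//B3LYP-D3(BJ)/def2-SVP in the gas phase that comes to -13.0 kcal/mol. To reach the saddle point the ring has to pay a barrier of 35.8 kcal/mol in free energy (low modes after Grimme, 1 atm) above the reactant at its lowest located minimum at ωB97M-V/def2-TZVP//B3LYP-D3(BJ)/def2-SVP in the gas phase. Against that figure, the blind forecast of 38.0 kcal/mol for the barrier in free energy (low modes after Grimme, 1 atm) above the reactant at its lowest located minimum at ωB97M-V/def2-TZVP//B3LYP-D3(BJ)/def2-SVP in the gas phase was 2.2 kcal/mol too high.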